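`CC1=C[CH:2]([C-:3]=[NH2+:4])[C:1](=O)N1`

Let us put the bonds on the board. C1-C3 forms and C1-C2 breaks, so the carbonyl carbon C1 leaves C2 and lands on the neighbouring carbon C3. We start from `CC1=C[CH:2]([C-:3]=[NH2+:4])[C:1](=O)N1`, a five-membered ring in which C2 carries an exocyclic C3 bound to N4. We end at `Cc1c[cH:2][c:3]([NH2:4])[c:1](=O)[nH]1`, a six-membered ring with C3 as a ring member and N4 as an amino group on it. At the saddle point the reacting atoms C1, C2 and C3 make a ring of three atoms.

What do we want to know? How high is the barrier for this shift, and how long does a molecule wait before going over the barrier?

For the convention, energies are given in free energy (low modes after Grimme, 1 M) at ωB97M-V/def2-TZVP//B3LYP-D3(BJ)/def2-SVP in the gas phase, unless something else is named, and a barrier is counted from the minimum at the reactant end of the path. For this shift the calculation gives a 26.5 kcal/mol barrier in free energy (low modes after Grimme, 1 M) above the minimum at the reactant end of the path at ωB97M-V/def2-TZVP//B3LYP-D3(BJ)/def2-SVP in the gas phase.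

Now we translate that into time. A rate constant here is what transition state theory gives for such a barrier at one temperature, for the gas phase. A half-life is the time after which half of the starting molecules are left at that rate constant.

Transition state theory returns an Eyring rate constant of 1.2 x 10^-2 s-1 at 393 K (120 °C), from the free energy (low modes after Grimme, 1 M) barrier carried to that temperature. That rate constant yields a half-life of 55.5 s at 393 K (120 °C), from the free energy (low modes after Grimme, 1 M) barrier carried to that temperature. Such a time is counted in seconds. We can also turn the question round and ask for the temperature that belongs to a chosen waiting time, and the computed answer is a temperature of 77 °C at which the half-life comes to one hour.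

We keep one caution beside all of these numbers.

None of these times is sharper than the barrier behind it, and a barrier at this level may be off by 3 to 5 kcal/mol, which at room temperature is a factor of about 160 to 4,600 in rate.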